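The one bond that has to be broken in `C[C:3]1(C)[CH:8]=[CH:2][CH:4]=[C:1](c2ccc(F)cc2)[S:9]1>>C[C:3](C)=[CH:8]/[CH:2]=[CH:4]\[C:1](c1ccc(F)cc1)=[S:9]` is S9-C3, and the drawing has no bond to be made between atoms that stand apart. As drawn, from left to right, this step is a six-electron ring opening of a 2H-thiopyran, in which the bond from sulfur to the saturated ring carbon breaks, to an open-chain thiocarbonyl compound with a cis middle double bond. The reactant is a neutral ring of six atoms, read round from sulfur as S9, C3, C8, C2, C4 and C1. S9 is the only heteroatom in that ring and carries two single bonds, one to C3 and one to C1. C3 is the saturated ring carbon: besides S9 and C8 it bears two methyl groups and no hydrogen. C8, C2 and C4 each bear one hydrogen. C1 bears a para-fluorophenyl group and no hydrogen. The ring holds two double bonds, C8-C2 and C4-C1, joined through the single bond C2-C4. Counted on the drawing, the six electrons are the pair in S9-C3 and the two pairs in those double bonds. With S9-C3 broken, an open chain runs from C3 to S9. S9-C1 rises to a double bond, and S9 is now a terminal thiocarbonyl sulfur with one neighbour. C3-C8 rises to a double bond, which leaves C3 as an alkene end bearing two methyl groups. C2-C4 rises to a double bond, the cis one in the middle of the chain. C8-C2 drops to a single bond and C4-C1 drops to a single bond, and C1 now bears the aryl group, S9 and C4. Both barriers count from the reactant at its lowest located minimum, at B3LYP-D3(BJ)/def2-SVP, with geometries and harmonic frequencies of that level, as an ideal gas at 298.15 K and 1 atm; in this class one molecule passes through the saddle point. From electronic to Gibbs free energy a barrier adds three changes: zero-point energy, thermal enthalpy, and entropy times minus the temperature. This step's barrier goes from 24.5 kcal/mol in electronic energy to 22.9 kcal/mol in free energy: by -1.6 kcal/mol. The entropy term alone comes to -0.3 kcal/mol: a single molecule keeps its translation and nearly all its rotation on the way to the saddle point. Four in five of 53 counted steps of the class show a correction from -2.2 kcal/mol to -1.4 kcal/mol, median -1.6 kcal/mol; this step's correction lies inside that range. Taking 1.6 kcal/mol off the electronic barrier of each of these steps gave the one in free energy to within 0.6 kcal/mol in at least four cases in five: the margin to keep. Here: 22.9 kcal/mol with the median correction, 22.9 kcal/mol by the calculation: 0.0 kcal/mol apart, inside the margin. B3LYP-D3(BJ)/def2-SVP puts this step's electronic barrier too low: on the same geometries ωB97M-V/def2-TZVP gives 32.3 kcal/mol.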